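`CC(C)(C)[C:3]1=[C:4](C)[CH2:9][O:6][C:7](=O)[CH2:1]1`

C1-C7 and C9-O6 are the bonds to look at in this reaction: `CC(C)(C)[C:3]1=[C:4](C)[CH2:9][O:6][C:7](=O)[CH2:1]1>>CC(C)(C)[C:3]([C:4](C)=[CH2:9])=[CH2:1].O=[C:7]=[O:6]`.

The step drawn here, read from left to right, is a retro-hetero-Diels-Alder loss of carbon dioxide from a 3,6-dihydro-2-pyranone to a diene.

What is the starting ring? It has six members: C1, C3, C4, C9, O6 and C7. C3 and C4 share its carbon-carbon double bond. C7 carries a carbonyl oxygen outside the ring and is joined to O6, which gives the ester group. C1 is a methylene carbon between C3 and C7, and C9 is a methylene carbon between C4 and O6.

Which bonds are made and which are broken? C1-C7 breaks and C9-O6 breaks, and no bond forms between atoms that were apart. The ring opens into two molecules.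

What becomes of the four carbons of the diene? C1-C3 rises to a double bond, C4-C9 rises to a double bond, and C3-C4 drops to a single bond. C1 and C9 are the methylene ends of `C=C(C)C(=C)C(C)(C)C`.

What becomes of the ester group? O6-C7 rises to a double bond, and C7 leaves with both oxygens as `O=C=O`.

What sits on the inner diene carbons? C3 bears a tert-butyl group and C4 a methyl group.

Every structure stays as optimised in the gas phase; a solvent model changes the energy alone; barriers are told in electronic energy, at B3LYP-D3(BJ)/def2-SVP; a barrier is counted from the reactant at its lowest located minimum.

From the gas phase to a conductor-like polarizable continuum model of acetonitrile this step's barrier goes from 38.9 kcal/mol to 36.1 kcal/mol; that makes a shift of -2.8 kcal/mol.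

In the class as counted, 493 steps, this change of medium moves the barrier by -2.4 kcal/mol in the median; -4.2 kcal/mol to -0.8 kcal/mol covers eight of ten steps; this step is one of the counted; it lies within that span.

As for a further step of this class, the estimate of the barrier in the conductor-like model of acetonitrile is the value in the gas phase less 2.4 kcal/mol, the margin being 1.8 kcal/mol, the farthest that the span runs from its median; the margin takes up the spread of the shift: how near a continuum model comes to a real solvent is another matter; more than half of the median shift is margin here (1.8 kcal/mol of 2.4 kcal/mol): the direction carries to a further step, the size much less so.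

On the present step 38.9 kcal/mol less 2.4 kcal/mol comes out at 36.5 kcal/mol, while the conductor-like model of acetonitrile gives 36.1 kcal/mol, a distance of 0.4 kcal/mol, inside the margin; the barrier in the gas phase, left as it is, lies 2.8 kcal/mol from the value computed in the conductor-like model of acetonitrile.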